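Notes to self, reading what sits at the reacting atoms straight off the drawing. The step as drawn: `[CH:8]#[N+:7][O-:4].N#CC[N:5]=[CH2:1]>>N#CC[N:5]1[CH:8]=[N:7][O:4][CH2:1]1`. As drawn, from left to right, this step is a 1,3-dipolar cycloaddition of a nitrile oxide to an imine.

The nitrile oxide `[CH:8]#[N+:7][O-:4]` has one hydrogen on C8 as its sole substituent, a formal positive charge on N7 and a formal negative charge on O4. The imine `[CH2:1]=[N:5]CC#N` has a bare methylene end at C1, while N5 bears a cyanomethyl group, which puts the cyano group one carbon away from N5. Two bonds form: C8-N5 joins the carbon end of the nitrile oxide to the imine nitrogen, and O4-C1 joins its oxygen end to the methylene carbon. N5-C1 drops to a single bond. In the product `N#CC[N:5]1[CH:8]=[N:7][O:4][CH2:1]1`, a ring of five atoms, C8-N7 is drawn as a double bond where the nitrile oxide has a triple one, and neither N7 nor O4 carries a formal charge. N5 has three single bonds, to C8, C1 and the cyanomethyl carbon.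

No structure was relaxed in a solvent model: each such model acts on the gas-phase geometries as they are; the barriers told here are electronic energies, all at B3LYP-D3(BJ)/def2-SVP; each barrier stands above the separated molecules. From the gas phase to a conductor-like polarizable continuum model of acetonitrile this step's barrier goes from 8.4 kcal/mol to 11.2 kcal/mol; the shift with the change of medium is +2.8 kcal/mol. In the class as counted, 73 steps, the shifts centre on a median of +2.2 kcal/mol, with eight of ten inside +0.6 kcal/mol to +3.2 kcal/mol; this step, itself counted, lies within that span. Where a further step of this class comes in, add 2.2 kcal/mol to the value in the gas phase, and the result estimates that step's barrier in the conductor-like model of acetonitrile; the margin that goes with the estimate is 1.6 kcal/mol (so far does the span reach from its median); such a margin leaves the continuum model's own error aside; more than half of the median shift is margin here (1.6 kcal/mol of 2.2 kcal/mol): the direction carries to a further step, the size much less so. This step's barrier by the rule is 8.4 kcal/mol plus 2.2 kcal/mol, which is 10.6 kcal/mol; in the conductor-like model of acetonitrile the calculation finds 11.2 kcal/mol; the gap, 0.6 kcal/mol, lies inside the margin; without the 2.2 kcal/mol of the rule the gap is 2.8 kcal/mol.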